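`O=[S:1]1(=O)[CH2:8][CH:2]=[CH:5][C@H:6]1OC(F)(F)F`

Two bonds break in this step, C8-S1 and C6-S1, and sulfur dioxide leaves the ring. C8-C2 rises to a double bond, C5-C6 rises to a double bond, and C2-C5 drops to a single bond. The reactant `O=[S:1]1(=O)[CH2:8][CH:2]=[CH:5][C@H:6]1OC(F)(F)F` is a five-membered ring holding one sulfur and four carbons. C6 carries a trifluoromethoxy group, and this group stays on C6 in the open-chain diene `C=C/C=C/OC(F)(F)F`, which forms beside `O=S=O`. One saddle point connects these structures. How high does it stand? And when a single figure is quoted as the barrier, how does that figure depend on the kind of energy that is counted and on the level of theory applied to the same geometries?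

A convention comes first: the level is ωB97M-V/def2-TZVP//B3LYP-D3(BJ)/def2-SVP in the gas phase and the energies are given in electronic energy, unless something else is named; a barrier is counted from the reactant at its lowest located minimum. On this footing the calculation finds a 30.3 kcal/mol barrier in electronic energy above the reactant at its lowest located minimum at ωB97M-V/def2-TZVP//B3LYP-D3(BJ)/def2-SVP in the gas phase.

Zero-point energy is the vibrational energy that a molecule keeps even in its lowest vibrational state, a term that the bare electronic energy leaves out. With that term included, the saddle point carries a 28.7 kcal/mol barrier in electronic energy with zero-point energy above the reactant at its lowest located minimum at ωB97M-V/def2-TZVP//B3LYP-D3(BJ)/def2-SVP in the gas phase. The next kind of energy gives a 28.9 kcal/mol barrier in enthalpy above the reactant at its lowest located minimum at ωB97M-V/def2-TZVP//B3LYP-D3(BJ)/def2-SVP in the gas phase. The step to free energy yields a 28.5 kcal/mol barrier in free energy (harmonic, 1 atm) above the reactant at its lowest located minimum at ωB97M-V/def2-TZVP//B3LYP-D3(BJ)/def2-SVP in the gas phase. A different treatment of the low modes then gives a 28.3 kcal/mol barrier in free energy (low modes after Grimme, 1 atm) above the reactant at its lowest located minimum at ωB97M-V/def2-TZVP//B3LYP-D3(BJ)/def2-SVP in the gas phase. A change of standard state completes the series, with a 28.5 kcal/mol barrier in free energy (harmonic, 1 M) above the reactant at its lowest located minimum at ωB97M-V/def2-TZVP//B3LYP-D3(BJ)/def2-SVP in the gas phase and a 28.3 kcal/mol barrier in free energy (low modes after Grimme, 1 M) above the reactant at its lowest located minimum at ωB97M-V/def2-TZVP//B3LYP-D3(BJ)/def2-SVP in the gas phase.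

The same series has its counterpart on the level used for the geometries. There, going from electronic energy to electronic energy with zero-point energy at B3LYP-D3(BJ)/def2-SVP in the gas phase lowers the barrier, counted from the reactant at its lowest located minimum, by 1.6 kcal/mol. Similarly, going from electronic energy to enthalpy at B3LYP-D3(BJ)/def2-SVP in the gas phase lowers the barrier, counted from the reactant at its lowest located minimum, by 1.4 kcal/mol. For the free energy, going from electronic energy to free energy (harmonic, 1 atm) at B3LYP-D3(BJ)/def2-SVP in the gas phase lowers the barrier, counted from the reactant at its lowest located minimum, by 1.8 kcal/mol. With the other treatment of the low modes, going from electronic energy to free energy (low modes after Grimme, 1 atm) at B3LYP-D3(BJ)/def2-SVP in the gas phase lowers the barrier, counted from the reactant at its lowest located minimum, by 2.0 kcal/mol. The two remaining entries concern the standard state: going from electronic energy to free energy (harmonic, 1 M) at B3LYP-D3(BJ)/def2-SVP in the gas phase lowers the barrier, counted from the reactant at its lowest located minimum, by 1.8 kcal/mol, and going from electronic energy to free energy (low modes after Grimme, 1 M) at B3LYP-D3(BJ)/def2-SVP in the gas phase lowers the barrier, counted from the reactant at its lowest located minimum, by 2.0 kcal/mol.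

Turning to the level of theory, on the geometries optimised at B3LYP-D3(BJ)/def2-SVP, the saddle point's and those of the minima on both sides, the barrier in electronic energy above the reactant at its lowest located minimum in the gas phase comes to 16.1 kcal/mol at B3LYP-D3(BJ)/def2-SVP, 19.3 kcal/mol at B3LYP-D3(BJ)/6-31G(d), 27.6 kcal/mol at M06-2X/def2-TZVP, 24.0 kcal/mol at ωB97X-D/def2-SVP and 30.3 kcal/mol at ωB97M-V/def2-TZVP. Each entry can also be placed against the geometry's own level. Taking the entries in turn, set against B3LYP-D3(BJ)/def2-SVP, B3LYP-D3(BJ)/6-31G(d)//B3LYP-D3(BJ)/def2-SVP raises the barrier, counted from the reactant at its lowest located minimum, by 3.2 kcal/mol, both in electronic energy in the gas phase. Next, set against B3LYP-D3(BJ)/def2-SVP, M06-2X/def2-TZVP//B3LYP-D3(BJ)/def2-SVP raises the barrier, counted from the reactant at its lowest located minimum, by 11.6 kcal/mol, both in electronic energy in the gas phase. Finally, set against B3LYP-D3(BJ)/def2-SVP, ωB97X-D/def2-SVP//B3LYP-D3(BJ)/def2-SVP raises the barrier, counted from the reactant at its lowest located minimum, by 8.0 kcal/mol, both in electronic energy in the gas phase.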